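I read the groups off the drawing: `CC(=O)O/[CH:4]=[CH:8]/[C:2](C)=[CH2:9].O=[N+]([O-])[C:1]#[C:3]C(F)(F)F>>CC(=O)O[C@@H:4]1[CH:8]=[C:2](C)[CH2:9][C:3](C(F)(F)F)=[C:1]1[N+](=O)[O-]`. C4 carries the acetoxy oxygen. C2 carries a methyl group, and C9 is a bare methylene end. On the other partner, C1 carries the nitro group and C3 carries the trifluoromethyl group.

As drawn, from left to right, this step is a Diels-Alder reaction with an alkyne as the dienophile.

I commit to the bonds. Two bonds form, C9-C3 and C4-C1. C8-C4 and C9-C2 each drop to a single bond, and C1-C3 drops from a triple to a double bond. C2-C8 rises to a double bond. The product ring holds six atoms.

What should the structures promise? The forecaster reasoned that the acetoxy oxygen and the methyl group would raise the electron density of the diene. It reasoned that the nitro and trifluoromethyl groups would pull down the lowest empty orbital of the alkyne. That pairing should narrow the frontier gap and lower the barrier. The forecaster thought that an alkyne would react less readily than a matched alkene and that the diene would pay for its turn to the s-cis form. The forecaster reasoned that relief of the triple bond would release energy beyond the alkene case. It expected a strongly downhill step.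

Now I need the convention: the level is ωB97M-V/def2-TZVP//B3LYP-D3(BJ)/def2-SVP in the gas phase, the energies are given in electronic energy and a barrier is counted from the separated molecules, unless something else is named.

I begin with the bare count. The calculation gives a 5.0 kcal/mol barrier at ωB97M-V/def2-TZVP//B3LYP-D3(BJ)/def2-SVP in the gas phase, in electronic energy, above the separated molecules. On the barrier, the blind forecast of 13.0 kcal/mol for the barrier in electronic energy above the separated molecules at ωB97M-V/def2-TZVP//B3LYP-D3(BJ)/def2-SVP in the gas phase turned out 8.0 kcal/mol too high.

I add the zero-point term. Next comes a 5.7 kcal/mol barrier at ωB97M-V/def2-TZVP//B3LYP-D3(BJ)/def2-SVP in the gas phase, in electronic energy with zero-point energy, above the separated molecules.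

The enthalpy of activation is the enthalpy of the saddle point minus the enthalpy of the starting point. Here I find a 5.4 kcal/mol barrier at ωB97M-V/def2-TZVP//B3LYP-D3(BJ)/def2-SVP in the gas phase, in enthalpy, above the separated molecules.

Now free energy. I write down a 20.3 kcal/mol barrier at ωB97M-V/def2-TZVP//B3LYP-D3(BJ)/def2-SVP in the gas phase, in free energy (harmonic, 1 atm), above the separated molecules. I treat the low modes differently and get a 20.5 kcal/mol barrier at ωB97M-V/def2-TZVP//B3LYP-D3(BJ)/def2-SVP in the gas phase, in free energy (low modes after Grimme, 1 atm), above the separated molecules. I switch the standard state and get an 18.4 kcal/mol barrier at ωB97M-V/def2-TZVP//B3LYP-D3(BJ)/def2-SVP in the gas phase, in free energy (harmonic, 1 M), above the separated molecules. I apply both changes and get an 18.6 kcal/mol barrier at ωB97M-V/def2-TZVP//B3LYP-D3(BJ)/def2-SVP in the gas phase, in free energy (low modes after Grimme, 1 M), above the separated molecules.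

Where does the count start? The two partners can also begin as a complex. From there I read a 10.0 kcal/mol barrier at ωB97M-V/def2-TZVP//B3LYP-D3(BJ)/def2-SVP in the gas phase, in electronic energy, above the complex of the two partners. The same saddle point also carries an 11.8 kcal/mol barrier at ωB97M-V/def2-TZVP//B3LYP-D3(BJ)/def2-SVP in the gas phase, in free energy (harmonic, 1 atm), above the complex of the two partners. Counted from the complex of the two partners the barrier in electronic energy at B3LYP-D3(BJ)/def2-SVP in the gas phase is 8.5 kcal/mol higher than counted from the separated molecules. Keep basis-set superposition in mind: with a double-zeta basis, partners that sit close use each other's basis functions, so the complex and the saddle point both come out a few kcal/mol too low relative to the separated molecules.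

Now I follow the step to its end. The path has a reaction energy of -80.5 kcal/mol at ωB97M-V/def2-TZVP//B3LYP-D3(BJ)/def2-SVP in the gas phase, in electronic energy, between the minima at the two ends of the path. The step shows a reaction energy of -85.5 kcal/mol at ωB97M-V/def2-TZVP//B3LYP-D3(BJ)/def2-SVP in the gas phase, in electronic energy, between the separate, relaxed molecules of the two sides. The path also has a reaction energy of -76.4 kcal/mol at B3LYP-D3(BJ)/def2-SVP in the gas phase, in electronic energy, between the minima at the two ends of the path. The blind forecast of -42.0 kcal/mol for the reaction energy in electronic energy between the separate, relaxed molecules of the two sides at ωB97M-V/def2-TZVP//B3LYP-D3(BJ)/def2-SVP in the gas phase turned out 43.5 kcal/mol too high.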